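In `C[B:1](C)[C@@H:9]1[CH:3]=[CH:4][CH:7]=[C:6]1c1ccc(F)cc1>>C[B:1](C)[C@:6]1(c2ccc(F)cc2)[CH:9]=[CH:3][CH:4]=[CH:7]1`, the one bond to be made is B1-C6 and the one bond to be broken is B1-C9. As drawn, from left to right, this step is a [1,5]-sigmatropic shift of a boryl group around a cyclopentadiene ring. The reactant is a five-membered carbocycle whose ring runs C9, C3, C4, C7, C6 and back to C9. C9 is its one saturated ring carbon: it carries a hydrogen and the dimethylboryl group, whose boron B1 bears two methyl groups and has three bonds in all. The two ring double bonds are C3-C4 and C6-C7, joined through the single bond C4-C7. C6 is a direct ring neighbour of C9 and carries the para-fluorophenyl group. C6 holds no hydrogen, and C3, C4 and C7 hold one each. The boron passes between two adjacent ring carbons, C9 and C6, which remain joined by a single bond in both drawn structures. The ring double bonds change places in the same step: C9-C3 rises to a double bond, C7-C4 rises to a double bond, C6-C7 drops to a single bond, and C4-C3 drops to a single bond. Every hydrogen stays on its carbon, both methyl groups stay on B1, and the ring keeps its five members. In the product, C6 is the saturated ring carbon and bears both B1 and the para-fluorophenyl group, and C9 keeps its hydrogen and now has its double bond to C3. Electronic energies in the gas phase, barriers from the reactant at its lowest located minimum; both levels on geometries from B3LYP-D3(BJ)/def2-SVP. From B3LYP/def2-SVP to B3LYP-D3(BJ)/def2-SVP this step's barrier goes from 10.5 kcal/mol to 9.6 kcal/mol: by -0.9 kcal/mol. For that change the class's median is +0.1 kcal/mol over 44 steps computed alike; eight of ten lie between -0.9 kcal/mol and +0.8 kcal/mol; this step lies at the lower edge of that span. A small median move, +0.1 kcal/mol: what counts on a next step of this class computed alike is the allowance, 1.0 kcal/mol around the barrier at B3LYP/def2-SVP with the median added: it held in eight of ten or more of these steps. For this step the sum is 10.6 kcal/mol and the barrier at B3LYP-D3(BJ)/def2-SVP 9.6 kcal/mol: 1.0 kcal/mol apart, within the allowance; with nothing added the two barriers lie 0.9 kcal/mol apart; this step is one of the 44 steps counted.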